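`CC(C)O[C:3]1=[CH:5][C:1](=O)[C@@H:4]1C`

Bonds to sort out in this one, C1-C4, C1-C5, C3-C4 and C5-C3, all on this drawing: `CC(C)O[C:3]1=[CH:5][C:1](=O)[C@@H:4]1C>>CC(C)O/[C:3]([CH:5]=[C:1]=O)=[CH:4]\C`.

The reactant is a four-membered carbon ring carrying a ketone and one ring double bond. Going round it once: C1 is the carbonyl carbon, joined to C5 and C4; C5 bears one hydrogen and is double-bonded to C3; C3 carries the isopropoxy group through its oxygen and is joined to C4; C4 is the stereocentre, with a methyl group and one hydrogen, and closes the ring back to C1.

The one bond that goes is C1-C4: it breaks and the ring opens, with no new bond between atoms that were apart. In the same step C5-C3 drops to a single bond, while C1-C5 rises to a double bond and C3-C4 rises to a double bond.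

The open-chain product is new in two places: C1 is now a ketene carbon, with double bonds to C5 and to its oxygen, and C4 is now an alkene carbon, its stereocentre gone, double-bonded to C3.

For this reaction's class there is a card (the numbers of one class's reactions, counted together), made from 41 reactions that we computed ourselves; as drawn, each is an electrocyclic ring opening of a cyclobutenone to a vinylketene; without exception they start from a 4-methylcyclobutenone with a group at position 3; for each the path counted is the one that forms the new stereogenic double bond in the (Z) form. The setting: electronic energy, ωB97M-V/def2-TZVP//B3LYP-D3(BJ)/def2-SVP, the gas phase; a barrier is measured from the minimum at the reactant end of the path. On the card the middle eight tenths of the barriers run from 27.0 kcal/mol to 31.3 kcal/mol, around a median of 27.9 kcal/mol. For a member left out, the estimate by the others' median lies 1.0 kcal/mol from its calculated barrier on the mean; it comes within two kcal/mol for 83% of the members. The other members' median gives this reaction 27.9 kcal/mol. The barrier that the calculation finds for this reaction is 27.1 kcal/mol. That lies at the lower edge of the span of the card's middle eight tenths, within 0.1 kcal/mol of that end. The estimate is 0.8 kcal/mol too high; this miss is about as large as the card's mean error, 1.0 kcal/mol. At the saddle point, for C1-C4 the card's middle eight tenths run from 2.08 Å to 2.12 Å, the card's estimate is 2.09 Å, the calculated length 2.15 Å.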